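`C/[CH:10]=[CH:8]\CO.C1CC1[C:1](=[O:6])[O:2][OH:9]>>C[C@H:10]1[C@@H:8](CO)[O:9]1.C1CC1[C:1]([OH:6])=[O:2]`

`C/[CH:10]=[CH:8]\OC(F)(F)F.C1CC1[C:1](=[O:6])[O:2][OH:9]>>C[C@H:10]1[C@@H:8](OC(F)(F)F)[O:9]1.C1CC1[C:1]([OH:6])=[O:2]`

Taken from left to right as drawn, each of the two reactions is an epoxidation of an alkene by a peracid (the Prilezhaev reaction).

The peracid on the left-hand side and the carboxylic acid on the right-hand side are the same two molecules in both reactions. In the peracid, a cyclopropane ring bears C1, which has a double bond to O6 and a single bond to O2; O2 is bonded to O9, and O9 carries H9. In the carboxylic acid, the cyclopropane ring again bears C1, now with the former H9 on O6. The other left-hand partner is an open-chain alkene with the double bond C10-C8 and a methyl group on C10; the other right-hand partner is an epoxide, a three-membered ring of C10, C8 and O9. In both reactions three bonds are new on the right-hand side: C10-O9 and C8-O9, which close the ring, and H9-O6. Two are gone: O9-H9 and O9-O2. C10-C8 drops to a single bond, O2-C1 rises to a double bond and C1-O6 drops to a single bond. The one group that is changed stands on C8. In the hydroxymethyl member, C8 bears a hydroxymethyl group, bonded through its methylene carbon, on the alkene and on the epoxide alike. In the trifluoromethoxy member, C8 bears a trifluoromethoxy group, bonded through its oxygen, on both sides. On each side the group sits directly on an atom whose bonds change, and its own atoms take part in none of the changes.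

Gas phase and electronic energy are common to the four reaction energies; two reaction energies within 1.0 kcal/mol of each other are too close to call; otherwise the more negative one is named as the lower; reactants and products keep the structures optimised at B3LYP-D3(BJ)/def2-SVP, at whichever level their energy is computed; right-hand side less left-hand side, taken between the separate, relaxed molecules of the two sides: that is either member's reaction energy.

For the reaction energy at B3LYP/def2-SVP the calculation returns -52.9 kcal/mol for the hydroxymethyl member and -50.9 kcal/mol for the trifluoromethoxy member, so that the hydroxymethyl member lies 2.0 kcal/mol lower.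

The reaction energies at B3LYP-D3(BJ)/def2-SVP are -53.1 kcal/mol (the hydroxymethyl member) and -50.9 kcal/mol (the trifluoromethoxy member): the hydroxymethyl member is lower in reaction energy by 2.2 kcal/mol.

Run the trifluoromethoxy member's reaction forwards and the hydroxymethyl member's backwards, on paper: the energy of that exchange is the trifluoromethoxy member's reaction energy less the hydroxymethyl member's.

The step from B3LYP/def2-SVP to B3LYP-D3(BJ)/def2-SVP changes the reaction energy of the hydroxymethyl member by -0.2 kcal/mol and that of the trifluoromethoxy member by 0.0 kcal/mol; the difference between the two changes by 0.2 kcal/mol, from +2.0 kcal/mol to +2.2 kcal/mol.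

Within the class (756 counted pairs from 492 reactions), one reaction energy shifts by 0.1 kcal/mol and a pair's difference by 0.1 kcal/mol (median sizes); in eight pairs out of ten the difference changes by 0.2 kcal/mol at most; 426 pairs can be ranked at B3LYP/def2-SVP, and at B3LYP-D3(BJ)/def2-SVP the ranking is unchanged in 410, reversed in none and lost, as too close, in 16; this pair is one of the pairs counted for the class.

If a further pair from the class is to be judged, the difference at B3LYP/def2-SVP is kept as the estimate at B3LYP-D3(BJ)/def2-SVP, with 0.2 kcal/mol either way covering eight cases out of ten; of the 426 ranked pairs the ranking survives in 410; for a single reaction energy the median shift, 0.1 kcal/mol, is not above the 0.1 kcal/mol by which a difference changes; the counts compare one setting with the other and give no verdict on either level.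

The rule, applied to this pair, misses by 0.2 kcal/mol, within the 0.2 kcal/mol allowed; at B3LYP/def2-SVP as at B3LYP-D3(BJ)/def2-SVP, the lower reaction energy belongs to the hydroxymethyl member.

How often such an estimate holds was counted on some computed cases of the class; for further cases it may hold less often.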